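`CO[C:2]([CH:6]=[CH2:9])=[CH2:4].NC(=O)[CH:1]=[CH2:8]`

What happens to this ring closure when the ethyl group on C2 of the diene is replaced by a methoxy group?

That one group is the whole difference between the two reactions, and its position comes before anything else. The methoxy diene is `C=CC(=C)OC`, the ethyl diene is `C=CC(=C)CC`, and each meets the same partner, `C=CC(N)=O`. Follow the labels in the methoxy reaction, `CO[C:2]([CH:6]=[CH2:9])=[CH2:4].NC(=O)[CH:1]=[CH2:8]>>CO[C:2]1=[CH:6][CH2:9][C@H:1](C(N)=O)[CH2:8][CH2:4]1`: the diene runs C4, C2, C6, C9, and the partner brings C1 and C8, with the amide group on C1. Two new bonds form, C9-C1 and C4-C8, and they close a six-membered ring. Within the diene, C2-C4 and C9-C6 drop to single bonds while C6-C2 rises to a double bond, and in the partner C1-C8 drops to a single bond. C2 itself forms neither new bond. The varied group therefore stands directly next to C4, one end of a forming bond, with C6 between it and C9, one end of the other forming bond.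

That leaves some questions. How does the barrier respond to the swap? Does C4-C8, the bond beside the group, change in length at the transition state, and what about C9-C1, beyond C6? What charge do the reacting carbons carry there?

Start with the energy. Unless something else is named, an energy here is an electronic energy at ωB97M-V/def2-TZVP on geometries from B3LYP-D3(BJ)/def2-SVP in the gas phase, and a barrier is counted from the separated molecules. Each member's transition state is the exo one; the endo paths are not compared here. In the calculation, going from the ethyl member to the methoxy member raises the barrier in electronic energy above the separated molecules at ωB97M-V/def2-TZVP//B3LYP-D3(BJ)/def2-SVP in the gas phase by 1.3 kcal/mol, from 17.3 kcal/mol to 18.6 kcal/mol.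

Now the transition states. Charges are IAO charges and bond orders are Wiberg bond orders in the IAO basis, at B3LYP-D3(BJ)/def2-SVP. The transition state is early in both members. Begin beside the group, with the new bond at C4: C4-C8 at the transition state of the methoxy member, 2.05 Å, is shorter than that bond at the transition state of the ethyl member, 2.11 Å. Then C9-C1, and with it the charges at C9 and C8: the two members are about the same in the C9-C1 distance, the charge on C9 and the charge on C8, all at the transition state.

Now each member on its own. C9-C1 at the transition state of the methoxy member, 2.46 Å, is longer than C4-C8, 2.05 Å, and at the transition state of the methoxy member, C4-C8 is further along than C9-C1. C4-C8 at the transition state of the ethyl member, 2.11 Å, is shorter than C9-C1, 2.45 Å.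

Two reacting carbons remain, the one beside the varied group and the one bearing the amide group. The charge on C4 at the transition state of the methoxy member, -0.31 e, is more negative than that at the transition state of the ethyl member, -0.25 e. At the partner's end, the charge on C1 at the transition state of the ethyl member, -0.21 e, is more positive than that at the transition state of the methoxy member, -0.24 e.

Where does each step end? The reaction energy in electronic energy between the separate, relaxed molecules of the two sides at ωB97M-V/def2-TZVP//B3LYP-D3(BJ)/def2-SVP in the gas phase for the ethyl member, -47.7 kcal/mol, is lower than that for the methoxy member, -46.1 kcal/mol. For a second reading of the pair, the barrier in electronic energy above the separated molecules at B3LYP-D3(BJ)/def2-SVP in the gas phase for the ethyl member, 10.7 kcal/mol, is lower than that for the methoxy member, 11.8 kcal/mol.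

Does the charge on C4 go along with the barrier here?

In this pair the lower barrier in electronic energy above the separated molecules at ωB97M-V/def2-TZVP//B3LYP-D3(BJ)/def2-SVP in the gas phase goes with the less negative charge on C4 at the transition state.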